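I start with the drawing. The ring `COC(=O)[C:9]1=[CH:5]CC[CH:8]=[CH:2]1` has six atoms. Its ester group sits on C9, and C9 is bonded directly to C5. C5 and C8 are the ends of the ring's diene, and each carries one hydrogen. The ring double bonds are C5-C9 and C2-C8. The partner `[CH2:7]=[O:1]` has just hydrogens on its carbon C7, and its oxygen is O1. The whole step is `COC(=O)[C:9]1=[CH:5]CC[CH:8]=[CH:2]1.[CH2:7]=[O:1]>>COC(=O)[C:9]1=[CH:2][C@H:8]2CC[C@@H:5]1[CH2:7][O:1]2`. The step drawn here, read from left to right, is a hetero-Diels-Alder reaction of a diene with a heterodienophile. Two bonds form: C5-C7 and C8-O1. C9-C2 rises to a double bond. C5-C9 drops to a single bond. C2-C8 drops to a single bond. C7-O1 drops to a single bond.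

What barrier should I look for? The forecaster reasoned that the ester group on C9 would make the diene a poorer donor. The forecaster judged that the carbonyl partner would be a weak one with a strong double bond. The forecaster concluded that the barrier would be ordinary and not especially low.

And the energy of the step? The forecaster reasoned that trading two pi bonds for one carbon-carbon and one carbon-oxygen single bond would be clearly favourable. The forecaster expected the new bridged skeleton and the lost carbonyl pi bond to temper that gain. The forecaster thought ester conjugation with C9-C2 would recover some of it. The forecaster expected a moderately exothermic step.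

I need numbers now. Energies are given in electronic energy at ωB97M-V/def2-TZVP//B3LYP-D3(BJ)/def2-SVP in the gas phase, unless something else is named, and a barrier is counted from the separated molecules. For the saddle point, the calculation gives a barrier of 21.0 kcal/mol in electronic energy above the separated molecules at ωB97M-V/def2-TZVP//B3LYP-D3(BJ)/def2-SVP in the gas phase. The blind forecast of 26.0 kcal/mol for the barrier in electronic energy above the separated molecules at ωB97M-V/def2-TZVP//B3LYP-D3(BJ)/def2-SVP in the gas phase came out 5.0 kcal/mol too high.

That is one barrier of several, so I go through the kinds of energy. Adding zero-point energy, I get a barrier of 23.6 kcal/mol in electronic energy with zero-point energy above the separated molecules at ωB97M-V/def2-TZVP//B3LYP-D3(BJ)/def2-SVP in the gas phase. Enthalpy brings a barrier of 22.4 kcal/mol in enthalpy above the separated molecules at ωB97M-V/def2-TZVP//B3LYP-D3(BJ)/def2-SVP in the gas phase. Free energy comes next, and I find a barrier of 35.1 kcal/mol in free energy (harmonic, 1 atm) above the separated molecules at ωB97M-V/def2-TZVP//B3LYP-D3(BJ)/def2-SVP in the gas phase. Going from electronic energy to free energy (harmonic, 1 atm) at B3LYP-D3(BJ)/def2-SVP in the gas phase raises the barrier, counted from the separated molecules, by 14.1 kcal/mol. Treating the low modes after Grimme, I arrive at a barrier of 35.4 kcal/mol in free energy (low modes after Grimme, 1 atm) above the separated molecules at ωB97M-V/def2-TZVP//B3LYP-D3(BJ)/def2-SVP in the gas phase.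

The standard state says at which pressure or concentration each species is counted, and for a dissolved species the reference is a concentration of unit molarity in place of a gas pressure. With the harmonic treatment, I now have a barrier of 33.2 kcal/mol in free energy (harmonic, 1 M) above the separated molecules at ωB97M-V/def2-TZVP//B3LYP-D3(BJ)/def2-SVP in the gas phase. With the Grimme treatment, I have a barrier of 33.5 kcal/mol in free energy (low modes after Grimme, 1 M) above the separated molecules at ωB97M-V/def2-TZVP//B3LYP-D3(BJ)/def2-SVP in the gas phase.

Now I keep the geometries and change the method. With the saddle point and the minima on both sides kept as optimised at B3LYP-D3(BJ)/def2-SVP, the barrier in electronic energy above the separated molecules in the gas phase comes to 15.3 kcal/mol at B3LYP-D3(BJ)/def2-SVP, 14.6 kcal/mol at B3LYP-D3(BJ)/6-31G(d), 17.8 kcal/mol at M06-2X/6-31G(d), 21.1 kcal/mol at M06-2X/def2-TZVP and 21.0 kcal/mol at ωB97M-V/def2-TZVP. I take the shifts one at a time. In electronic energy in the gas phase, the change from B3LYP-D3(BJ)/def2-SVP to B3LYP-D3(BJ)/6-31G(d)//B3LYP-D3(BJ)/def2-SVP moves the barrier, counted from the separated molecules, by 0.7 kcal/mol, which counts as about the same. In electronic energy in the gas phase, the change from B3LYP-D3(BJ)/def2-SVP to M06-2X/6-31G(d)//B3LYP-D3(BJ)/def2-SVP raises the barrier, counted from the separated molecules, by 2.5 kcal/mol. In electronic energy in the gas phase, the change from B3LYP-D3(BJ)/def2-SVP to M06-2X/def2-TZVP//B3LYP-D3(BJ)/def2-SVP raises the barrier, counted from the separated molecules, by 5.8 kcal/mol.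

Where does the step lead? The calculation has a reaction energy of -18.5 kcal/mol in electronic energy between the minima at the two ends of the path at B3LYP-D3(BJ)/def2-SVP in the gas phase. The path shows a reaction energy of -21.6 kcal/mol in electronic energy between the minima at the two ends of the path at ωB97M-V/def2-TZVP//B3LYP-D3(BJ)/def2-SVP in the gas phase. The two sides show a reaction energy of -25.2 kcal/mol in electronic energy between the separate, relaxed molecules of the two sides at ωB97M-V/def2-TZVP//B3LYP-D3(BJ)/def2-SVP in the gas phase. The blind forecast of -20.0 kcal/mol for the reaction energy in electronic energy between the separate, relaxed molecules of the two sides at ωB97M-V/def2-TZVP//B3LYP-D3(BJ)/def2-SVP in the gas phase came out 5.2 kcal/mol too high.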